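`C=[CH:8]C.[H]/N=[CH:3]/[N:6](C)O`

Student: Which bonds have to be made and broken in this step, and how far does its barrier shift between two kinds of calculation?

Tutor: C3-H8 and N6-C8 form, C8-H8 and N6-C3 break, in `C=[CH:8]C.[H]/N=[CH:3]/[N:6](C)O>>C=[C:8](C)[N:6](C)O.N=[CH2:3]`. Sorted by what happens to the bonds, this step stands with steps that start from two molecules, from a public data set, recomputed alike, in which likewise a carbon-hydrogen bond forms, a carbon-nitrogen bond forms, a carbon-hydrogen bond breaks and a carbon-nitrogen bond breaks. Membership goes by the changing bonds and by which of them share an atom, not by what else the molecules bear; the largest member has 9 non-hydrogen atoms.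

One molecule is propene, and C8 is its middle carbon: it carries H8, a methyl group and a double bond to the methylene end. The other molecule is an amidine. Its C3 carries one hydrogen of its own, a double bond to a nitrogen that bears a hydrogen, and a single bond to N6. N6 carries a methyl group and a hydroxy group besides. At the saddle point H8, C3, N6 and C8 make up a ring of four atoms. The new N6-C8 bond gives an alkene whose C8 bears N6, with its methyl and hydroxy groups, in place of H8, and the new C3-H8 bond leaves C3 as the carbon of methanimine, with two hydrogens and its double bond to nitrogen.

On geometries from B3LYP-D3(BJ)/def2-SVP throughout: electronic energies in the gas phase, with barriers from the separated molecules. 81.0 kcal/mol at B3LYP-D3(BJ)/def2-SVP, 85.8 kcal/mol at ωB97M-V/def2-TZVP: this step's barrier moves by +4.8 kcal/mol between the two. Of its class 60 steps are computed alike: for them that move has a median of +6.6 kcal/mol, and eight of ten lie between +4.9 kcal/mol and +11.8 kcal/mol: this step lies under the lower end of that span. For a next step computed alike expect the barrier at ωB97M-V/def2-TZVP within 5.2 kcal/mol of its barrier at B3LYP-D3(BJ)/def2-SVP plus the class's median: of the steps counted, eight of ten or more bear that out. With nothing added this step's barriers at B3LYP-D3(BJ)/def2-SVP and at ωB97M-V/def2-TZVP lie 4.8 kcal/mol apart; the class's median added gives a sum of 87.6 kcal/mol, 1.8 kcal/mol away: within the allowance; the allowance is the greater distance from the median to an end of the span, so a step past the end nearer the median may still lie within it. This step is itself among the 60 steps counted.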